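`c1(c(N(C[CH:4]=[CH2:3])C(=O)C(C)C)[c:8]c(cc1)Br)-c1nnn[nH]1`

The two bonds to watch are C4-C8 and C3-C4 in `c1(c(N(C[CH:4]=[CH2:3])C(=O)C(C)C)[c:8]c(cc1)Br)-c1nnn[nH]1>>Brc1ccc(c2N(C[C@@H:4]([CH2:3])[c:8]21)C(C(C)C)=O)-c1[nH]nnn1`. C4-C8 is the one new bond, and no drawn bond breaks. C3-C4 is a double bond in the reactant and becomes a single bond in the product.

In kind, the step is a closure of a five-membered ring by an aryl radical onto an allyl group.

What sits around the reacting atoms? C8 is the benzene ring carbon that carries the unpaired electron. One neighbour of C8 bears the bromine, and the other bears the amide nitrogen. That nitrogen also holds the isobutyryl group and the allyl group, whose methylene carbon is bonded to C4. The tetrazole ring stands on the other side of the carbon that bears the nitrogen. C3 is the terminal carbon of the allyl group, and in the product it carries the unpaired electron. C4 is drawn there as a stereocentre, bonded to C3, C8 and the methylene carbon next to the nitrogen.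

How close does C8 come to C4 in the transition structure? The optimised structure shows C4-C8 of length 2.33 Å at the saddle, set beside C4-C8 measuring 1.52 Å in the path's last minimum. And what happens to the double bond? For that bond the calculation shows a C3-C4 distance of 1.32 Å at the path's reactant end, a C3-C4 distance of 1.34 Å at the saddle and a C3-C4 distance of 1.48 Å at the path's end.

How high does the barrier lie, and where does the step come out? For the energies, numbers mean gas-phase electronic energy, measured from the minimum on the reactant side. Energies and coordinates rest on a neural network potential, OrbMol v2. The ring closure has a barrier of 1.2 kcal/mol. The step comes out with a reaction energy of -35.2 kcal/mol, between the two end minima. The barrier comes from a single initial conformer. The potential approximates ωB97M-V in def2-TZVPD.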